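`[H]/N=[c:2]1\o[c:6](C)[c:3](C)[n:7]1C`

Right, bonds. C2-C6 has to form and N7-C2 has to break. N7-C3 rises to a double bond and C6-C3 drops to a single bond.

I start from `[H]/N=[c:2]1\o[c:6](C)[c:3](C)[n:7]1C`. That is a five-membered ring: C2, the ring oxygen, C6, C3 and N7. C2 carries the exocyclic imine nitrogen with its hydrogen. C6, C3 and N7 each carry a methyl group.

I end at `[H]/N=[C:2]1\O[C:6]1(C)/[C:3](C)=[N:7]/C`. Its three-membered ring holds C2, the oxygen and C6. C3 and N7 now stand outside that ring, as an imine side chain on C6.

So this is one step, and I fix its saddle point. There, the reacting atoms C2, C6, C3 and N7 form a ring of four atoms. That saddle point and the minima on both sides were optimised at B3LYP-D3(BJ)/def2-SVP in the gas phase. The other three levels are single points on those structures.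

Three questions are open. How high is the barrier? How far does its number differ from level to level? Where does the product minimum lie?

What follows is electronic energy at B3LYP-D3(BJ)/def2-SVP in the gas phase wherever nothing else is named, with each barrier counted from the minimum at the reactant end of the path. I take the geometry's own level to begin with. The calculation finds a 90.0 kcal/mol barrier in electronic energy above the minimum at the reactant end of the path at B3LYP-D3(BJ)/def2-SVP in the gas phase.

Now the other levels, one at a time. On those geometries I get an 89.1 kcal/mol barrier in electronic energy above the minimum at the reactant end of the path at B3LYP/def2-SVP//B3LYP-D3(BJ)/def2-SVP in the gas phase.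

I move on to the next level. Here, on the same geometries, I get an 89.9 kcal/mol barrier in electronic energy above the minimum at the reactant end of the path at M06-2X/def2-TZVP//B3LYP-D3(BJ)/def2-SVP in the gas phase.

That leaves one level. The same geometries yield an 88.2 kcal/mol barrier in electronic energy above the minimum at the reactant end of the path at ωB97M-V/def2-TZVP//B3LYP-D3(BJ)/def2-SVP in the gas phase.

Now the product end, in the same order. The geometry's own level returns a reaction energy in electronic energy between the minima at the two ends of the path at B3LYP-D3(BJ)/def2-SVP in the gas phase that comes to 41.6 kcal/mol. The next entry is a reaction energy in electronic energy between the minima at the two ends of the path at B3LYP/def2-SVP//B3LYP-D3(BJ)/def2-SVP in the gas phase that comes to 41.4 kcal/mol. After it I write down a reaction energy in electronic energy between the minima at the two ends of the path at M06-2X/def2-TZVP//B3LYP-D3(BJ)/def2-SVP in the gas phase that comes to 39.5 kcal/mol. I close this list with a reaction energy in electronic energy between the minima at the two ends of the path at ωB97M-V/def2-TZVP//B3LYP-D3(BJ)/def2-SVP in the gas phase that comes to 38.5 kcal/mol.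

Back to the barrier. I want each shift spelled out, with the geometry's own level as the reference. I begin where I began before.

Set against B3LYP-D3(BJ)/def2-SVP, B3LYP/def2-SVP//B3LYP-D3(BJ)/def2-SVP moves the barrier, counted from the minimum at the reactant end of the path, by 0.9 kcal/mol, which counts as about the same, both in electronic energy in the gas phase.

On to the next level.

Set against B3LYP-D3(BJ)/def2-SVP, M06-2X/def2-TZVP//B3LYP-D3(BJ)/def2-SVP moves the barrier, counted from the minimum at the reactant end of the path, by 0.1 kcal/mol, which counts as about the same, both in electronic energy in the gas phase.

One shift remains.

Set against B3LYP-D3(BJ)/def2-SVP, ωB97M-V/def2-TZVP//B3LYP-D3(BJ)/def2-SVP lowers the barrier, counted from the minimum at the reactant end of the path, by 1.8 kcal/mol, both in electronic energy in the gas phase.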